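`CCC[C:9](=[O:3])/[CH:8]=[CH:4]\[O:5][C:2](C)=O`

O3-C2 is the bond to be made and O5-C2 the bond to be broken in `CCC[C:9](=[O:3])/[CH:8]=[CH:4]\[O:5][C:2](C)=O>>CCC/[C:9]([O:3][C:2](C)=O)=[CH:8]/[CH:4]=[O:5]`. On the left, C2 is the carbonyl carbon of an acetyl group and is bonded to O5, which sits on the alkene carbon C4. The other alkene carbon, C8, carries C9, the ketone carbon, which bears O3 and the propyl chain. On the right the acetyl group stands on O3, C9 and C8 form the alkene, and C4 with O5 is an aldehyde group. The step drawn here, read from left to right, is a 1,5-shift of an acyl group between the two oxygens of an enol ester of a 1,3-dicarbonyl compound.

The chain that joins O3 to O5 is redrawn as well. C9-C8 rises to a double bond and C4-O5 rises to a double bond. O3-C9 drops to a single bond and C8-C4 drops to a single bond. Both structures hold an acetyl group, a carbon-carbon double bond and a second carbonyl group; they differ in where these stand. C2 keeps its methyl group and its carbonyl oxygen on both sides, and what changes at this carbon is its partner among O3 and O5. The propyl chain on C9 is drawn alike on the two sides.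

The path can now be followed. The level is B3LYP-D3(BJ)/def2-SVP in the gas phase, the energies are given in electronic energy and a barrier is counted from the minimum at the reactant end of the path, unless something else is named. Bond orders are Wiberg bond orders in the IAO basis. The atom to watch along it is C2, bonded to O5 in the drawn reactant and unbonded to O3. Once 3% of the stretch of the path in which the bonds change lies behind, the electronic energy at B3LYP-D3(BJ)/def2-SVP in the gas phase has come to 2.2 kcal/mol above the minimum at the reactant end of the path; O3-C2 measures 2.36 Å (bond order 0.06), O5-C2 measures 1.42 Å (0.90).

How high is the barrier to carrying C2 from O5 to O3? The calculation gives a 12.4 kcal/mol barrier at B3LYP-D3(BJ)/def2-SVP in the gas phase, in electronic energy, above the minimum at the reactant end of the path. Beside it stands a 15.0 kcal/mol barrier at ωB97M-V/def2-TZVP//B3LYP-D3(BJ)/def2-SVP in the gas phase, in electronic energy, above the minimum at the reactant end of the path.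

Where does the transition state lie on the stretch in which the bonds change? 54% of the stretch of the path in which the bonds change lies before the transition state. And how far have the two bonds at C2 changed at that saddle point? At the transition state the two forming and breaking bonds stand, on average, at 50% of their change in bond order; under 40% counts as early and over 60% as late, so it is central; the per cent of the stretch measures something else, the place on the way. The path runs in one stage.

Then C2 comes back into view, with its distances to O3 and O5. Once 98% of the stretch of the path in which the bonds change lies behind, the electronic energy at B3LYP-D3(BJ)/def2-SVP in the gas phase has come to 2.8 kcal/mol above the minimum at the reactant end of the path; O3-C2 measures 1.42 Å (bond order 0.89), O5-C2 measures 2.34 Å (0.06). From the point at 98% of that stretch the energy has 2.1 kcal/mol yet to fall to the minimum at the product end of the path. The calculation finds a reaction energy of 0.7 kcal/mol at B3LYP-D3(BJ)/def2-SVP in the gas phase, in electronic energy, between the minima at the two ends of the path.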